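Before any energy is trusted, what actually sits on the atoms that react? The reaction as drawn is `C[CH:3]=[C:6]=O.C[Si](C)(C)CC[CH:4]=[O:7]>>C[Si](C)(C)CC[C@@H:4]1[C@@H:3](C)[C:6](=O)[O:7]1`. In `C[CH:3]=[C:6]=O`, C3 carries a methyl group and one hydrogen and is double-bonded to C6, and C6 holds a doubly bonded oxygen as well. In `C[Si](C)(C)CC[CH:4]=[O:7]`, C4 is the aldehyde carbon: it carries one hydrogen, is double-bonded to O7, and bears a chain of two methylene groups ending in a trimethylsilyl group.

What must change can be read off the two sides. Two bonds form, C3-C4 and C6-O7. In the same step, C3-C6 drops to a single bond and C4-O7 drops to a single bond. The product has a four-membered ring of C3, C4, O7 and C6, with the methyl group on C3 and the silyl-bearing chain on C4. As drawn, from left to right, this step is a [2+2] cycloaddition of a ketene with a carbonyl compound to a beta-lactone.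

The drawing leaves two things open. How high is the barrier, and how much does that figure depend on the level used to evaluate it? The saddle point and the minima on both sides were optimised at B3LYP-D3(BJ)/def2-SVP, and each other level named here is a single point on those geometries.

A convention comes next: energies are given in electronic energy at B3LYP-D3(BJ)/def2-SVP in the gas phase, unless something else is named, and a barrier is counted from the separated molecules. What does the level of the optimisation itself give? The calculation has an 18.2 kcal/mol barrier in electronic energy above the separated molecules at B3LYP-D3(BJ)/def2-SVP in the gas phase. What does M06-2X/def2-TZVP give? The answer is a 22.9 kcal/mol barrier in electronic energy above the separated molecules at M06-2X/def2-TZVP//B3LYP-D3(BJ)/def2-SVP in the gas phase. And ωB97X-D/def2-TZVP? Here the result is a 22.8 kcal/mol barrier in electronic energy above the separated molecules at ωB97X-D/def2-TZVP//B3LYP-D3(BJ)/def2-SVP in the gas phase.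

A barrier says nothing about where the path ends, so that needs its own check. Where do the two sides lie relative to each other? The optimisation level yields a -34.3 kcal/mol reaction energy in electronic energy between the separate, relaxed molecules of the two sides at B3LYP-D3(BJ)/def2-SVP in the gas phase. The first single-point level yields a -34.0 kcal/mol reaction energy in electronic energy between the separate, relaxed molecules of the two sides at M06-2X/def2-TZVP//B3LYP-D3(BJ)/def2-SVP in the gas phase. The second yields a -35.6 kcal/mol reaction energy in electronic energy between the separate, relaxed molecules of the two sides at ωB97X-D/def2-TZVP//B3LYP-D3(BJ)/def2-SVP in the gas phase.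

One question remains: how large is the gap in the barrier, level by level, against the level of the optimisation? Set against B3LYP-D3(BJ)/def2-SVP, M06-2X/def2-TZVP//B3LYP-D3(BJ)/def2-SVP raises the barrier, counted from the separated molecules, by 4.7 kcal/mol, both in electronic energy in the gas phase. For the remaining level, set against B3LYP-D3(BJ)/def2-SVP, ωB97X-D/def2-TZVP//B3LYP-D3(BJ)/def2-SVP raises the barrier, counted from the separated molecules, by 4.6 kcal/mol, both in electronic energy in the gas phase.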